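A: The first reaction is `[H]/[N:12]=[CH:5]\C.C/[CH:2]=[CH:6]\N>>C[CH:5]1[NH:12][CH:6](N)[CH:2]1C`, and the second reaction is `C[CH:11]1N[C:3]1(N)[OH:4].[CH2:8]=[CH2:14]>>C[CH:11](N[C:3](N)=[O:4])[CH2:14][CH3:8]`.

B: Start with the first reaction. Name what goes in, and the groups on C5 and C2.

A: The imine `[H]/[N:12]=[CH:5]\C` goes in with the enamine `C/[CH:2]=[CH:6]\N`. The imine has a double bond between N12 and C5, with a methyl group on C5. The enamine has a double bond between C2 and C6, with a methyl group on C2 and an amino group on C6. The hydrogens of the imine sit on its methyl group, on C5 and on N12; those of the enamine sit on its methyl group, on its amino group, on C2 and on C6.

B: Now the bonds at C5 and N12.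

A: Two bonds form in the drawing: C5-C2 and N12-C6. In the same step C6-C2 drops to a single bond and C5-N12 drops to a single bond. Nothing breaks outright here, and both of those bonds stay on as ring bonds.

B: The amino group on C6 and the methyl group on C2 stay where they are, then.

A: They do, and each hydrogen stays on the atom that bore it. What stands at the end is an azetidine, a saturated ring of four atoms running C5, N12, C6, C2, and that ring was absent at the start. N12 is now a ring nitrogen that still bears its hydrogen. C5 and C2 each bear a methyl group, and C6 bears the amino group.

B: C5, N12, C6 and C2 are then the reacting atoms.

A: At the transition state they form a ring of four atoms. Each barrier is counted from the separated molecules; all stand at ωB97M-V/def2-TZVP on geometries from B3LYP-D3(BJ)/def2-SVP in the gas phase. Zero-point and thermal terms come from a frequency calculation at B3LYP-D3(BJ)/def2-SVP, at 298.15 K. From electronic energy to free energy, the first reaction's barrier in kcal/mol reads 50.7 (electronic energy), 51.6 (zero-point energy added), 50.7 (enthalpy), 64.0 (free energy, harmonic, 1 atm), 62.2 (free energy, low modes after Grimme, 1 M).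

B: On to the second reaction, and to the hydroxyl group on C3.

A: What goes in is the aziridine `C[CH:11]1N[C:3]1(N)[OH:4]` with ethene, `[CH2:8]=[CH2:14]`. The aziridine ring has three atoms: C11, C3 and a nitrogen. C11 bears a methyl group, and C3 bears an amino group and the hydroxyl group, which is O4 with H4. Ethene is C8 double-bonded to C14. The hydrogens of the aziridine sit on its methyl group, on C11, on the ring nitrogen, on the amino group and on O4; those of ethene sit on C8 and C14.

B: Name the bonds that change around H4.

A: Two bonds form and two break. O4-H4 breaks and C8-H4 forms, and H4 ends on carbon. C11-C3 breaks, which opens the aziridine ring, and C11-C14 forms. C3-O4 rises to a double bond, and C14-C8 drops to a single bond.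

B: That puts O4 in a carbonyl group on C3.

A: Yes. At the end C3 carries O4, the amino group and the former ring nitrogen, a urea group that was absent at the start. That nitrogen stays on C11, which now also bears C14 beside its methyl group. C14 and C8 have become an ethyl group on C11, and C8 is a methyl group holding the former H4.

B: Trace the changing bonds round from C8 to C14.

A: They run through C8, H4, O4, C3, C11 and C14, and at the transition state these reacting atoms form a ring of six atoms. The barrier of the second reaction, kind by kind, in kcal/mol: 46.8 (electronic energy), 44.9 (with zero-point energy), 44.1 (enthalpy), 55.7 (free energy, harmonic, 1 atm), 54.1 (free energy, low modes after Grimme, 1 M). From 1 atm to 1 M both free-energy barriers fall by 1.9 kcal/mol at 298.15 K (RT ln 24.46): in each reaction two molecules become one saddle point. What is left of the last step once the standard state is set aside, about +0.1 in the first reaction and about +0.2 kcal/mol in the second, is the low modes' treatment after Grimme.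

B: Now the amino and methyl groups in the two drawings.

A: Each drawing holds an amino group on a reacting carbon and a methyl group on a reacting carbon, and two bonds form in each. The first reaction closes a ring and breaks nothing outright. The second reaction opens a ring, and two bonds break in it. Oxygen stands in the second reaction alone, and it ends in the urea group.

B: Keep the hydroxyl hydrogen in view.

A: With both drawings in view, in the second reaction a hydrogen is among the atoms whose bonds form or break, in the first reaction none is; both start from two molecules and end as one; the two are paired because their electronic barriers lie within 5.0 kcal/mol, their heavy atoms within three, they share no molecule and are not of one class. The first reaction's barrier is the higher in both: by 3.9 kcal/mol in electronic energy and by 8.1 kcal/mol in free energy (low modes after Grimme, 1 M), a gap wider by 4.2 kcal/mol. Step by step, the first reaction's barrier less the second's changes by +2.8 with zero-point energy, by -0.1 on the way to enthalpy, by +1.7 on the way to free energy and by -0.2 kcal/mol in the last step; a plus raises the first reaction's barrier against the second's. No other step moves the gap as far as zero-point energy does; that step leads in 57 of every 100 pairs of this kind (a hydrogen at the changing bonds in one reaction alone; both from two molecules to one) chosen as this one is, computed alike, in which one step leads at all. Adding zero-point energy moves the second reaction's barrier by -1.9 and the first reaction's by +0.9 kcal/mol: the second reaction's step is the lower.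

B: O4-H4 sits in the hydroxyl group on C3 of the second reaction, on the ring carbon that carries the amino group.

A: As drawn, the first reaction starts with twelve bonds to hydrogen, the second with twelve. The first reaction has twelve modes above 2,500 cm-1 in the two separate molecules and twelve at the saddle point; the second has twelve and eleven; in both the first count equals the number of bonds to hydrogen atoms; O4-H4, the one bond to hydrogen that breaks in the second reaction, stands beside one such mode that is missing at its saddle point; the first reaction has no bond to hydrogen that breaks and keeps every such mode. The first reaction's zero-point step has -0.1 from the modes above 2,500 cm-1 and +1.0 kcal/mol from all other modes together, the second's -5.6 and +3.7 kcal/mol: the part of the modes above 2,500 cm-1 is the lower in the second reaction. In this pair, as in 67 of 100 of its kind, the lower zero-point step is that of the reaction with a hydrogen among the atoms whose bonds form or break; here every pair of the kind is counted, whichever step leads, and only the two zero-point steps are compared. Stretches of bonds to hydrogen make up the modes above 2,500 cm-1; the second reaction's saddle point has one such stretch fewer than the two separate molecules, that of the bond to hydrogen that breaks, and that stretch's zero-point energy comes off the barrier; of the gap of 5.5 kcal/mol that the modes above 2,500 cm-1 put between the two zero-point steps, all other modes together close 2.7 kcal/mol again.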